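What does the drawing of `[CH2:5]=[CH:2][O:4][CH2:9][C:8](=[CH2:1])CC(=O)OC` show by itself? The oxygen O4 links a vinyl unit, C2 and C5, to the methylene carbon C9. C9 stands on C8, and C8 carries the terminal methylene C1 through a double bond. C8 also bears a methylene group that holds the methyl ester. Apart from the chain itself, C1, C9, C2 and C5 bear only hydrogen, and the one substituent sits on C8.

Which bonds have to change? The reaction as drawn is `COC(=O)C[C:8]([CH2:9][O:4][CH:2]=[CH2:5])=[CH2:1]>>COC(=O)C[C:8](=[CH2:9])[CH2:1][CH2:5][CH:2]=[O:4]`. C5-C1 forms and O4-C9 breaks. C2-O4 rises to a double bond and C9-C8 rises to a double bond, while C5-C2 drops to a single bond and C8-C1 drops to a single bond. The product, `C=C(CCC=O)CC(=O)OC`, is an aldehyde that still carries the ester group.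

Both paths share this list of bonds. What, then, separates them? A shape: the six reacting atoms C1, C8, C9, O4, C2 and C5 form a ring at the transition state, a chair on one path and a boat on the other.

From the structures alone, the forecaster reasoned that the group on C8 would sit about equally well in either shape. The forecaster argued that this position would bring no eclipsing at the terminal atoms. The forecaster judged that the boat would have no special penalty beyond its intrinsic cost, and that nothing would specially favour it either. The forecaster thought that the ester group would contribute little to the difference. The forecaster expected that the chair would keep its intrinsic advantage from staggered relationships around the forming and breaking bonds. The forecaster expected that the chair path would have the lower barrier, and it guessed a figure for the gap. Energies are given in electronic energy at ωB97M-V/def2-TZVP//B3LYP-D3(BJ)/def2-SVP in the gas phase, unless something else is named, and a barrier is counted from the reactant at its lowest located minimum. On the ordering of the two barriers, the blind forecast that the chair path would have the lower barrier holds: the barrier in electronic energy above the reactant at its lowest located minimum at ωB97M-V/def2-TZVP//B3LYP-D3(BJ)/def2-SVP in the gas phase on the chair path, 32.5 kcal/mol, is lower than that on the boat path, 38.0 kcal/mol. The blind forecast of 5.0 kcal/mol for the gap by which the chair path would lie below the other, both barriers taken in electronic energy above the reactant at its lowest located minimum at ωB97M-V/def2-TZVP//B3LYP-D3(BJ)/def2-SVP in the gas phase, came out 0.5 kcal/mol too small, which counts as a hit.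

A sceptic wants the comparison stated once more in plain terms. Set side by side, the barrier in electronic energy above the reactant at its lowest located minimum at ωB97M-V/def2-TZVP//B3LYP-D3(BJ)/def2-SVP in the gas phase of the boat path lies 5.5 kcal/mol above that of the chair path, and the chair path is favoured over the boat path, of the paths computed.

Could the two paths differ at their far end? The product side is the same structure on both paths. The reaction energy in electronic energy between the separate, relaxed molecules of the two sides at ωB97M-V/def2-TZVP//B3LYP-D3(BJ)/def2-SVP in the gas phase on the chair path, -16.5 kcal/mol, and that on the boat path, -16.5 kcal/mol, are about the same.

What, then, can be asked of the two transition states? A measure of bond change is needed here. Bond orders are Wiberg bond orders in the IAO basis, at B3LYP-D3(BJ)/def2-SVP. Where along the path does each saddle point stand? The transition state is central in both paths. Take the breaking bond: O4-C9 has covered 52% of the way to its product bond order at the chair transition state, and O4-C9 has covered 57% of the way to its product bond order at the boat transition state. And how does the forming bond stand against it on each path? At the chair transition state, C5-C1 is less advanced than O4-C9, and at the boat transition state, O4-C9 is further along than C5-C1. Do the two shapes part ways in overall progress? The two paths are about the same in the mean share of their change in bond order that the two forming and breaking bonds have made, the share of its change in bond order that C5-C1 has made and the synchronicity, all at the transition state.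

One check remains, on the energies from the method that supplied the geometries. The barrier in electronic energy above the reactant at its lowest located minimum at B3LYP-D3(BJ)/def2-SVP in the gas phase on the boat path, 30.4 kcal/mol, is higher than that on the chair path, 25.8 kcal/mol.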